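Which bonds must be made and broken in `c1ccc([N-:5][N+:3]#[CH:1])cc1.C[CH:7]=[O:9]>>C[C@@H:7]1[N:5](c2ccccc2)[N:3]=[CH:1][O:9]1`, and how does this step stand within its class? The step drawn here, read from left to right, is a 1,3-dipolar cycloaddition of a nitrile imine to a carbonyl group. The bonds to be made are C1-O9 and N5-C7, and no bond is drawn as lost outright. O9-C7 is a double bond in the aldehyde and drops to a single bond in the product. C1-N3 is drawn triple on the left and double on the right. The left side holds two molecules. One is the nitrile imine, a chain of the atoms C1, N3 and N5, in which C1 carries one hydrogen, N3 carries the formal positive charge, and N5 carries the formal negative charge and a phenyl group. The other is acetaldehyde, in which C7 bears a methyl group and one hydrogen, and O9 is the carbonyl oxygen. The right side holds one neutral molecule, a ring of five atoms running C1, N3, N5, C7, O9. In this ring C1 is bonded to its hydrogen, N3 and O9, and N5 to N3, C7 and the phenyl group. C7 bears four different groups, namely methyl, hydrogen, N5 and O9, and is drawn as a stereocentre of defined configuration. All energies are electronic energies in the gas phase; the two levels differ in how the energy is computed, not in the structures: the geometries are those of B3LYP-D3(BJ)/def2-SVP; by reaction energy is meant the difference between the separate, relaxed molecules of the two sides. At M06-2X/def2-TZVP this step's reaction energy is -55.4 kcal/mol; at ωB97M-V/def2-TZVP it is -57.0 kcal/mol: a shift of -1.6 kcal/mol. In this class, with 67 steps counted, the median shift is -2.0 kcal/mol, with eight of ten between -2.9 kcal/mol and -1.3 kcal/mol; this step is among those counted and lies inside that span. For a further step of this class, the estimate of the reaction energy at ωB97M-V/def2-TZVP is the value at M06-2X/def2-TZVP less 2.0 kcal/mol; 0.9 kcal/mol is the margin (how far that span reaches from its median); such a margin covers the move from one level to the other and says nothing of the error left at the second. Worked on this step, -55.4 kcal/mol less 2.0 kcal/mol makes -57.4 kcal/mol; at ωB97M-V/def2-TZVP the calculation gives -57.0 kcal/mol, a gap of 0.4 kcal/mol, inside the margin.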